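Groups first, straight off the drawing of `CC(C)(C)[C:6](=[CH2:8])[CH2:9][O:2][C:3]#[N:1]`: the tert-butyl group sits on C6, the middle carbon of the three-carbon unit C8, C6, C9. C6 carries no hydrogen; its three neighbours are the quaternary carbon of the tert-butyl group, C8 and C9. C8 is a methylene end, double-bonded to C6. C9 is a methylene too, singly bonded to C6 and carrying O2. O2 links C9 to the cyano carbon C3, and C3 is triple-bonded to the terminal nitrogen N1. Note to self: this molecule is a cyanate, an alkene and a cyano group joined through C9 and O2. The chain N1, C3, O2, C9, C6, C8 has N1 and C8 at its two ends, and at the transition state these six atoms form a ring. In the same step the new bond N1-C8 forms and O2-C9 breaks. C9-C6 rises to a double bond and C6-C8 drops to a single bond. C3-O2 rises to a double bond and N1-C3 drops to a double bond. New in `CC(C)(C)[C:6]([CH2:8][N:1]=[C:3]=[O:2])=[CH2:9]`, an isocyanate: C8 now bears the nitrogen, and C9 is now the methylene end of the alkene, with no heteroatom on it. Of this reaction's class 34 reactions are computed by us and summarised on a card (the numbers of one class's reactions, counted together); each is, as drawn, a [3,3]-sigmatropic rearrangement of an allylic cyanate or thiocyanate to an isocyanate or isothiocyanate; these reactions all start from an allyl cyanate. The card's members are told apart by the group on the middle allyl carbon of the cyanate; no other drawn feature differs among them. At ωB97M-V/def2-TZVP//B3LYP-D3(BJ)/def2-SVP in the gas phase, all energies are electronic; a barrier counts from the minimum at the reactant end of the path. The card's median barrier is 20.0 kcal/mol, and eight of ten of its barriers lie between 18.8 kcal/mol and 23.4 kcal/mol. With each member left out in turn, the median of the others misses its barrier by 1.3 kcal/mol on the mean and comes within two kcal/mol for 79% of them. This reaction's own estimate, made without it, is 20.1 kcal/mol. The calculation on this reaction itself puts the barrier at 19.0 kcal/mol. This reaction's barrier falls inside the span of eight of ten of the card's barriers. The estimate stands 1.1 kcal/mol too high, which is about as large as the 1.3 kcal/mol that the card errs by on the mean. At the saddle point, for N1-C8 eight of ten of the card's reactions have 2.33 Å to 2.44 Å, the card estimates 2.41 Å, and the calculation gives 2.42 Å; for O2-C9 eight of ten of the card's reactions have 1.97 Å to 2.07 Å, the card estimates 2.02 Å, and the calculation gives 2.04 Å.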